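What would strike you first in these structures? To the forecaster the trifluoromethyl group would be the feature to start from. Look for it on the left of this reaction: `C[N-:7][N+:2]#[C:5]C(F)(F)F.COC[C:6](C)=[CH2:3]>>COC[C@:6]1(C)[N:7](C)[N:2]=[C:5](C(F)(F)F)[CH2:3]1`. As drawn, from left to right, this step is a 1,3-dipolar cycloaddition of a nitrile imine to an alkene. Partner A is `C[N-:7][N+:2]#[C:5]C(F)(F)F`, which bears N2, C5 and N7, and partner B is `[CH2:3]=[C:6](C)COC`, which bears C3 and C6.

Read the labels with me. C5 carries the trifluoromethyl group, N7 carries a methyl group, and N2 stands between them. C3 is the methylene end of the double bond, and C6 bears a methyl group and a methoxymethyl group. Two bonds form, C5-C3 and N7-C6, and a five-membered ring closes.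

Now follow the reasoning made from the drawing alone. The forecaster reasoned that the trifluoromethyl group would make C5 the electrophilic end of partner A. It reasoned that the two groups on C6 would push electron density toward C3. The forecaster concluded that the pairing of C5 with C3 would carry the bonding. The forecaster expected the N7-C6 contact to be the disfavoured one, since C6 would carry two substituents and N7 would be the less reactive end. So the forecaster pictured a short C5-C3 and a long N7-C6. The forecaster thought partner A would be a reactive dipole, and it expected the trifluoromethyl group to lower its empty orbital. The forecaster inferred a barrier from that, counted from the complex of the two partners. Last, the forecaster reasoned that a strongly exothermic step with its forming bonds still long would have an early transition state.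

So what does the calculation say? Along the path the bonds change in one stage, and the saddle point carries a single imaginary frequency of 257i cm-1. Take the carbon-carbon contact first: the optimised structure has C5-C3 at 2.32 Å at the transition state. The forecast of 2.20 Å for C5-C3 is 0.12 Å shorter than the calculated value and counts as a hit. Now go to the nitrogen end of the dipole, where the same structure has N7-C6 at 2.57 Å. The forecast of 2.60 Å for N7-C6 is 0.03 Å longer than the calculated value and counts as a hit. What do these contacts become in the finished ring? There you find C5-C3 at 1.51 Å at the product end of the path and N7-C6 at 1.50 Å.

Distances alone leave a question open, so you need a second measure. By bond order is meant the Wiberg bond order in the IAO basis, by charge the IAO charge, at B3LYP-D3(BJ)/def2-SVP. How far have the bonds come? The bond order of C5-C3 at the transition state, 0.23, is larger than that of N7-C6, 0.15. The three bonds of the old framework stand at a bond order of 1.99 for C5-N2 at the transition state, a bond order of 1.68 for C3-C6 and a bond order of 1.54 for N7-N2. C5-C3 has made 23% of its change in bond order, and N7-C6 has made 16% of its change in bond order. The two forming bonds have made 19% of their change in bond order on average. The blind forecast that the transition state would be early holds: the transition state is early.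

Now to the energies, and you need the ground rules for them. The level is ωB97M-V/def2-TZVP//B3LYP-D3(BJ)/def2-SVP in the gas phase, the energies are given in electronic energy and a barrier is counted from the complex of the two partners, unless something else is named. What does each partner pay to reach this geometry? The electronic distortion energy of partner A at B3LYP-D3(BJ)/def2-SVP in the gas phase, 9.8 kcal/mol, is larger than that of partner B, 3.5 kcal/mol. Against that cost stands an electronic interaction energy of -12.1 kcal/mol between the two distorted partners at the transition state at B3LYP-D3(BJ)/def2-SVP in the gas phase. Which way does charge move? Partner A has taken up 0.03 e of charge at the transition state, and partner B has given up 0.03 e of charge at the transition state. And the frontier orbitals? The gap from the HOMO of partner A to the LUMO of partner B at B3LYP-D3(BJ)/def2-SVP, 7.2 eV, is larger than the gap from the HOMO of partner B to the LUMO of partner A at B3LYP-D3(BJ)/def2-SVP, 5.6 eV. Over the whole step the calculation gives a -69.3 kcal/mol reaction energy at ωB97M-V/def2-TZVP//B3LYP-D3(BJ)/def2-SVP in the gas phase, in electronic energy, between the minima at the two ends of the path. And how high is the climb? The calculation arrives at a 10.4 kcal/mol barrier at ωB97M-V/def2-TZVP//B3LYP-D3(BJ)/def2-SVP in the gas phase, in electronic energy, above the complex of the two partners. The blind forecast of 11.0 kcal/mol for the barrier in electronic energy above the complex of the two partners at ωB97M-V/def2-TZVP//B3LYP-D3(BJ)/def2-SVP in the gas phase lies 0.6 kcal/mol over the calculated value and counts as a hit.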